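`C/[N:6]=[N+:2](\C)[N-:9]C(=O)C(F)(F)F.C[Se][CH:8]=[CH2:3]>>C[Se][C@H:8]1[N:9](C(=O)C(F)(F)F)[N:2](C)[N:6](C)[CH2:3]1`

`C/[N:6]=[N+:2](\C)[N-:9]C(=O)C(F)(F)F.C1CC1[CH:8]=[CH2:3]>>C[N:6]1[N:2](C)[N:9](C(=O)C(F)(F)F)[C@H:8](C2CC2)[CH2:3]1`

Read from left to right, both reactions drawn here are of one class: each is a 1,3-dipolar cycloaddition of an azimine to an alkene.

The methylseleno member and the cyclopropyl member share one azimine, a chain of three nitrogens. N6 carries a methyl group and is drawn doubly bonded to N2; N2 carries a second methyl group and the formal positive charge; N9 carries the formal negative charge and a trifluoroacetyl group. The two alkenes also share a two-carbon unit, a double bond between C3 and C8, with C3 a terminal methylene end. In both members two bonds form, N6-C3 and N9-C8, joining the ends of the nitrogen chain to the two ends of the alkene. N6-N2 drops to a single bond, and C3-C8 drops to a single bond. The one group that is changed stands on C8, an atom that gains a bond in the reaction. In the methylseleno member C8 bears a selenium atom, which carries a methyl group; in the cyclopropyl member C8 bears a carbon of a three-membered ring. C3 bears no such group in either member. Each product is a neutral, saturated five-membered ring, running C3, N6, N2, N9, C8, with methyl groups on N6 and N2, the trifluoroacetyl group on N9, and the changed group on C8.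

Which barrier is the lower is said only for gaps over 1.0 kcal/mol; both members' barriers are counted from the separated molecules; electronic energy and the gas phase apply to every barrier here; the geometries come from B3LYP-D3(BJ)/def2-SVP for both levels.

The methylseleno member comes to a barrier of 2.2 kcal/mol at B3LYP-D3(BJ)/def2-SVP, the cyclopropyl member to one of 4.0 kcal/mol: the methylseleno member has the lower barrier, by 1.8 kcal/mol.

At ωB97M-V/def2-TZVP the calculation gives 9.6 kcal/mol for the methylseleno member and 11.1 kcal/mol for the cyclopropyl member; between the two lies a gap of 1.5 kcal/mol, the methylseleno member being the lower.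

The methylseleno member's barrier moves by +7.4 kcal/mol from B3LYP-D3(BJ)/def2-SVP to ωB97M-V/def2-TZVP, the cyclopropyl member's by +7.1 kcal/mol; the gap, the cyclopropyl member's barrier less the methylseleno member's, goes from +1.8 kcal/mol to +1.5 kcal/mol: a move of 0.3 kcal/mol.

For the 192 pairs counted in this class, which 165 reactions make up, a single barrier moves by a median of 7.7 kcal/mol, the gap of a pair by a median of 0.8 kcal/mol, signs left aside; eight of ten gaps stay within 1.4 kcal/mol; taken over the 120 pairs whose gap is called at B3LYP-D3(BJ)/def2-SVP: the same order at ωB97M-V/def2-TZVP in 94, the other order in none, too close to call in 26; the class's count takes in this pair too.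

As for a further pair of this class, the estimate of the gap at ωB97M-V/def2-TZVP is the gap at B3LYP-D3(BJ)/def2-SVP, to within 1.4 kcal/mol in eight cases of ten; against a gap's 0.8 kcal/mol, a barrier's own median move is 7.7 kcal/mol: twice as much or more; these numbers are on the change of level alone, not on how true either level is.

Worked on this pair: a move of 0.3 kcal/mol, within the allowance of 1.4 kcal/mol; the methylseleno member has the lower barrier at B3LYP-D3(BJ)/def2-SVP and at ωB97M-V/def2-TZVP alike: the order holds.

How often such an estimate holds was counted on some computed cases of the class; for further cases it may hold less often.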